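On seeing `C#C[CH:5]([OH:4])C[C:7](=[O:9])O` beside `C#C[C:5](=[O:4])C[CH:7](O)[OH:9]`, the forecaster thought of an internal redox step in a single molecule. The forecaster pictured H5 travelling as a hydride from C5 to C7. It reasoned that H4 would cross from O4 to O9 in the same event.

What do the drawn structures themselves demand? C5 carries the ethynyl group, H5 and the hydroxyl oxygen O4, and one methylene carbon joins C5 to the carboxyl carbon C7. C5-H5 breaks and C7-H5 forms. O4-H4 breaks and O9-H4 forms. C5-O4 rises to a double bond, and C7-O9 drops to a single bond. The labelled reaction is `C#C[CH:5](C[C:7](O)=[O:9])[OH:4]>>C#C[C:5](C[CH:7](O)[OH:9])=[O:4]`.

How costly did the hydride shift look to the forecaster? The forecaster argued that a hydride passing between two carbons not bonded to each other should be intrinsically expensive. It reasoned that the migrating hydrogen would sit between both carbons with long, weak partial bonds. The forecaster also judged the step to be energetically unfavourable, since the carboxyl group would give up its stabilisation and the new ketone would repay only part of it. The forecaster concluded that the barrier should be very high.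

Where did the forecaster place the saddle point? The forecaster reasoned that an energy-consuming step should have its transition state shifted toward the product. It expected H5 to lie roughly midway between C5 and C7, with the bond to C5 stretched. The forecaster thought that H4 would already be largely attached to O9.

Now the geometry of the optimised saddle point, whose reacting atoms form a ring of six atoms. The proton comes up for inspection at its new partner. The product end of the path has an O9-H4 distance of 0.97 Å at the product end of the path, and the saddle point has an O9-H4 distance of 1.09 Å at the transition state. On this length, the forecast of 1.15 Å for O9-H4 was 0.06 Å too long, which counts as a hit.

What of the bond that H5 leaves? The starting minimum shows a C5-H5 distance of 1.11 Å at the reactant end of the path, and at the saddle point the calculation finds a C5-H5 distance of 1.53 Å at the transition state. The forecast of 1.38 Å for C5-H5 was 0.15 Å too short, which counts as a hit. The other two distances there are a C7-H5 distance of 1.60 Å and an O4-H4 distance of 1.40 Å.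

How far has each bond come? A convention is needed here: by bond order is meant the Wiberg bond order in the IAO basis, by charge the IAO charge, at B3LYP-D3(BJ)/def2-SVP. For the proton, O4-H4 has covered 69% of the way to its product bond order at the transition state, and O9-H4 has covered 68% of the way to its product bond order. For the hydrogen on carbon, C5-H5 has covered 55% of the way to its product bond order, and C7-H5 has covered 39% of the way to its product bond order. Over the whole set, on average the four forming and breaking bonds stand at 57% of their change in bond order. As for the place of the saddle point on the path, the blind forecast that the transition state would be late does not hold: the saddle point is central.

How high is the climb? To fix the terms, energies are given in electronic energy at ωB97M-V/def2-TZVP//B3LYP-D3(BJ)/def2-SVP in the gas phase, unless something else is named, and a barrier is counted from the minimum at the reactant end of the path. The geometry level itself yields a barrier of 66.7 kcal/mol in electronic energy above the minimum at the reactant end of the path at B3LYP-D3(BJ)/def2-SVP in the gas phase. A second functional on the same geometries returns a barrier of 72.9 kcal/mol in electronic energy above the minimum at the reactant end of the path at M06-2X/def2-TZVP//B3LYP-D3(BJ)/def2-SVP in the gas phase. The reference value of this text is a barrier of 72.4 kcal/mol in electronic energy above the minimum at the reactant end of the path at ωB97M-V/def2-TZVP//B3LYP-D3(BJ)/def2-SVP in the gas phase. Against that number, the blind forecast of 62.0 kcal/mol for the barrier in electronic energy above the minimum at the reactant end of the path at ωB97M-V/def2-TZVP//B3LYP-D3(BJ)/def2-SVP in the gas phase was 10.4 kcal/mol too low.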